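`Clc1ccc(/[CH:1]=[S+:6]/[O-:2])cc1.CS[CH:8]=[CH2:7]>>CS[C@@H:8]1[C@@H:1](c2ccc(Cl)cc2)[S:6][O:2][CH2:7]1`

`Fc1c(F)c(F)c(/[CH:1]=[S+:6]/[O-:2])c(F)c1F.CS[CH:8]=[CH2:7]>>CS[C@H:8]1[C@H:1](c2c(F)c(F)c(F)c(F)c2F)[S:6][O:2][CH2:7]1`

The two reactions drawn here belong to one class: read from left to right, each is a 1,3-dipolar cycloaddition of a sulfine (a thiocarbonyl oxide) to an alkene.

The 4-chlorophenyl member and the pentafluorophenyl member share one alkene: C8 carries a methylthio group and one hydrogen, C7 is a methylene end, and a double bond joins the two. The dipole keeps one frame in both members. Its carbon C1 bears one hydrogen and an aryl group and is double-bonded to S6, which carries the formal positive charge; S6 is bonded in turn to O2, which carries the formal negative charge. Two bonds form, C1-C8 and O2-C7, and none breaks as drawn. C1-S6 drops to a single bond, and C8-C7 drops to a single bond. The one group that is changed is the aryl group, and it stands directly on C1, an atom that takes part in a new bond. In the 4-chlorophenyl member this group is a phenyl ring with one chlorine atom opposite the point of attachment; in the pentafluorophenyl member all five free ring positions carry fluorine. Each product is a neutral five-membered ring made up of C1, S6, O2, C7 and C8. The ring bears the methylthio group on C8 and the aryl group on C1, and its sulfur and oxygen are direct neighbours.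

No structure is optimised anew for either level: the geometries are those of B3LYP-D3(BJ)/def2-SVP; two barriers that lie 1.0 kcal/mol or less apart count as too close to call; electronic energy and the gas phase hold for every barrier here; either member's barrier starts from the separated molecules. Each member's transition state is the exo one; the endo paths are not compared here. The 4-chlorophenyl member's barrier stands at 19.2 kcal/mol and the pentafluorophenyl member's at 21.3 kcal/mol at B3LYP/def2-SVP; the gap is 2.1 kcal/mol, and the lower barrier is the 4-chlorophenyl member's. At B3LYP-D3(BJ)/def2-SVP the calculation gives 8.4 kcal/mol for the 4-chlorophenyl member and 11.0 kcal/mol for the pentafluorophenyl member, a gap of 2.6 kcal/mol with the 4-chlorophenyl member as the lower. Between B3LYP/def2-SVP and B3LYP-D3(BJ)/def2-SVP the two barriers move by -10.8 kcal/mol (the 4-chlorophenyl member) and -10.3 kcal/mol (the pentafluorophenyl member): the gap (the pentafluorophenyl member's barrier less the 4-chlorophenyl member's) goes from +2.1 kcal/mol to +2.6 kcal/mol and so moves by 0.5 kcal/mol. Over 436 counted pairs, made of 356 reactions of this class, the median size of a barrier's move is 10.2 kcal/mol, that of a gap's move 0.6 kcal/mol; 1.1 kcal/mol or less holds for eight of ten gaps; 280 of the pairs have a gap that is called at B3LYP/def2-SVP: at B3LYP-D3(BJ)/def2-SVP the order is kept in 250 of these, turned round in none and too close to call in 30; this pair is one of those counted. With a further pair of the class in view, the gap at B3LYP-D3(BJ)/def2-SVP is estimated as the gap at B3LYP/def2-SVP, plus or minus 1.1 kcal/mol in eight cases of ten; a single barrier is another matter: its median move, 10.2 kcal/mol, is at least twice the gap's, 0.6 kcal/mol; these numbers are on the change of level alone, not on how true either level is. Here the gap moves by 0.5 kcal/mol and so lies within the 1.1 kcal/mol that eight of ten keep; the 4-chlorophenyl member has the lower barrier at B3LYP/def2-SVP and at B3LYP-D3(BJ)/def2-SVP alike: the order holds.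

How often such an estimate holds was counted on some computed cases of the class; for further cases it may hold less often.

A basis as small as def2-SVP describes oxidised sulfur poorly. With the geometries unchanged, a better level, ωB97M-V/def2-TZVP, gives barriers of 19.6 kcal/mol for the 4-chlorophenyl member and 22.6 kcal/mol for the pentafluorophenyl member.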